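Bonds to account for in `Fc1cccc([N:6]=[N+:3]=[N-:9])c1.CCO[C:2](C)=[CH2:8]>>CCO[C@@:2]1(C)[N:6](c2cccc(F)c2)[N:3]=[N:9][CH2:8]1`: N6-C2 and N9-C8 are the two new ones. C2-C8 drops to a single bond, and N6-N3 drops to a single bond as well. Reading the drawing: N6 carries the fluorinated benzene ring, N3 is the middle nitrogen with the formal plus charge, and N9 is the terminal nitrogen with the formal minus charge. In the other molecule, C2 carries the ethoxy group and the methyl group, and C8 is the methylene end. So N6 ends up on the substituted carbon C2, and N9 ends up on C8. The product ring runs C2, N6, N3, N9, C8, which makes five atoms, and the formal charges are gone.

The step drawn here, read from left to right, is a 1,3-dipolar cycloaddition of an azide to an alkene.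

At the saddle point the reacting atoms form a ring of five atoms. That saddle point and the minima on both sides were optimised at B3LYP-D3(BJ)/def2-SVP, in gas phase. Every other level in these notes is a single point on those geometries. Things to pin down for later: what does a change of level do to the barrier of this one step? How high is the barrier at each level? And what is the reaction energy at each?

Convention for these notes: unless something else is named, an energy here is an electronic energy at B3LYP-D3(BJ)/def2-SVP in the gas phase and a barrier is counted from the separated molecules.

Shifts come before the barriers themselves. Start with the dispersion term: at B3LYP-D3(BJ)/def2-SVP, in electronic energy, the D3(BJ) dispersion term lowers the barrier, counted from the separated molecules, by 8.4 kcal/mol. Next is the single point that swaps functional and basis set in one move: with B3LYP-D3(BJ)/def2-SVP as the reference, ωB97X-D/6-311+G(d,p)//B3LYP-D3(BJ)/def2-SVP gives a barrier, counted from the separated molecules, that is 5.5 kcal/mol higher, in electronic energy in the gas phase.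

Now the barriers themselves, each one tied to its level: level after level on the same structures (the saddle point and the minima on both sides, from B3LYP-D3(BJ)/def2-SVP), the barrier in electronic energy above the separated molecules in the gas phase reads 11.3 kcal/mol at B3LYP-D3(BJ)/def2-SVP, 19.7 kcal/mol at B3LYP/def2-SVP and 16.8 kcal/mol at ωB97X-D/6-311+G(d,p). Note to self: whenever I copy one of these out, the name of the level gets copied with it.

The two ends of the path get the same treatment, in the same order of levels, going from the separated reactants to the ring product. The calculation gives a -27.5 kcal/mol reaction energy in electronic energy between the separate, relaxed molecules of the two sides at B3LYP-D3(BJ)/def2-SVP in the gas phase. Next comes a -17.9 kcal/mol reaction energy in electronic energy between the separate, relaxed molecules of the two sides at B3LYP/def2-SVP//B3LYP-D3(BJ)/def2-SVP in the gas phase. The remaining single point carries a -31.8 kcal/mol reaction energy in electronic energy between the separate, relaxed molecules of the two sides at ωB97X-D/6-311+G(d,p)//B3LYP-D3(BJ)/def2-SVP in the gas phase.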